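A: Start from the drawing, `C[N:3]1C[C@H:4]1[CH:8]=[O:1]`. A three-membered ring holds N3, C4 and a methylene carbon. N3 carries a methyl group, and C4 carries the formyl group, whose carbon is C8, with H8 and O1 on it.

B: And the products?

A: Carbon monoxide, `[O+:1]#[C-:8]`, and the ring itself, `C[NH+:3]1C[CH-:4]1`, drawn with a positive charge on N3 and a negative charge on C4. C4-C8 breaks, C8-H8 breaks, and N3-H8 forms. The ring of three atoms stays closed on both sides of the arrow.

B: So H8 travels from C8 to N3, and C4 is the atom between them. That makes a ring of four reacting atoms at the transition state: N3, C4, C8, H8.

A: Yes. A forecaster who saw only the structures expected a single transition state on a path without a stop. The forecaster reasoned that the charge-separated ring product would be costly with nothing around to stabilise it. It reasoned that the transition state should therefore be late, and it expected the barrier to be very high.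

B: What did it think about the sequence?

A: The forecaster argued that the lone pair on N3 could begin to take up H8 while the formyl carbon was still attached. It expected the departure of C8 from C4 to come afterwards.

B: Then we need conventions before anything else.

A: On energies, barriers are counted from the minimum at the reactant end of the path; unless something else is named they are given in electronic energy, in the gas phase, at B3LYP-D3(BJ)/def2-SVP. On bonding, bond orders are Wiberg bond orders in the IAO basis and charges are IAO charges.

B: Where do the four atoms stand near the start of the stretch?

A: The thing to look at is the gap between H8 and N3: at 3% of the stretch of the path in which the bonds change the electronic energy at B3LYP-D3(BJ)/def2-SVP in the gas phase is 17.3 kcal/mol above the minimum at the reactant end of the path, with N3-H8 at 2.00 Å (bond order 0.02), C4-C8 at 1.62 Å (0.92), C8-H8 at 1.13 Å (0.86).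

B: Next I would watch the hydrogen between its two partners. Do its two bonds exchange jointly?

A: The calculation gives a plain answer: along the path C8-H8 and N3-H8 change together.

B: Where is the top of the path?

A: In the calculation the transition state lies at 36% of the stretch of the path in which the bonds change. On the position: the blind forecast that the transition state would be late does not hold: judged by how far the bond changes have come, the transition state is central.

B: How high is it?

A: The calculation gives a barrier of 59.4 kcal/mol in electronic energy above the minimum at the reactant end of the path at B3LYP-D3(BJ)/def2-SVP in the gas phase. A single-point check on the same geometry gives a barrier of 59.5 kcal/mol in electronic energy above the minimum at the reactant end of the path at ωB97M-V/def2-TZVP//B3LYP-D3(BJ)/def2-SVP in the gas phase.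

B: And against the guess?

A: On the height: the blind forecast of 82.0 kcal/mol for the barrier in electronic energy above the minimum at the reactant end of the path at B3LYP-D3(BJ)/def2-SVP in the gas phase came out 22.6 kcal/mol too high.

B: Beyond the top, the link between the ring and the formyl carbon is what I would look at.

A: There is a point for that: at 50% of the stretch of the path in which the bonds change the electronic energy at B3LYP-D3(BJ)/def2-SVP in the gas phase is 58.2 kcal/mol above the minimum at the reactant end of the path, with N3-H8 at 1.07 Å (bond order 0.69), C4-C8 at 1.86 Å (0.64), C8-H8 at 1.91 Å (0.16).

B: Does that decide the sequence the forecaster proposed?

A: On the sequence: the blind forecast that N3-H8 would change before C4-C8 along the path has the numbers leaning in its favour: they put N3-H8 ahead, though not by enough on every measure for a firm call.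

B: Is there any stop on the way?

A: On the shape of the path: the forecast that the path would run in one stage holds: along the path the bonds change in one stage.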